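A: Take the groups first. In the step `C(CNC(c1ccc(cc1)-[c:1]1[n:3][n:8][c:9]([n:4][n:5]1)C)=O)CC[C@@H](C(=O)N)N.C1C[C@H]2[CH:6]=[CH:11][C@@H]1C2>>[C@@H]12CC[C@H]([C@@H:11]3[C@H:6]2[C@@:9]2([N:4]=[N:5][C@@:1]3(c3ccc(cc3)C(=O)NCCCC[C@@H](C(N)=O)N)[N:3]=[N:8]2)C)C1`, C9 of the substrate carries a methyl group, and C1 carries a benzene ring whose amide group stands para to the tetrazine. On the norbornene, C6 and C11 are the two carbons of the double bond, and each bears one hydrogen.

B: Which bonds have to change?

A: C1-C11 and C9-C6 form, and C11-C6 drops to a single bond. In the ring of the substrate, N8-N3 and N5-N4 rise to double bonds, while N3-C1, C1-N5, C9-N8 and C9-N4 drop to single bonds. This is a cycloaddition of an alkene to a tetrazine, as far as the bicycle that still holds nitrogen.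

B: What could one say from the drawing about the height of the barrier?

A: The forecaster was shown the drawings, the changing bonds, the method and the questions, and no number. The forecaster reasoned that the norbornene double bond should add easily. It thought the methyl group would slightly deactivate the tetrazine. It expected the aryl ring with its amide to withdraw mildly. The forecaster judged the tetrazine moderately reactive overall.

B: And the shape of the saddle point?

A: The forecaster expected an early transition state with both forming bonds long. It reasoned that the two inequivalent ends would differ modestly. It thought C9 would be less hindered than C1. The forecaster argued that bonding first at C9 would leave electron density near C1, where the aryl group could stabilise it. It expected C9-C6 to be somewhat shorter than C1-C11.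

B: Now the calculated structure. How long are the two forming bonds?

A: C1-C11 at the saddle point, 2.20 Å, is longer than C9-C6, 2.15 Å. The new bonds appear with C1-C11 measuring 1.56 Å at the product end and C9-C6 measuring 1.55 Å at the path's product end. The blind guess of 2.29 Å for C1-C11 in the transition structure lay 0.09 Å too long. As for the methyl-bearing end, the guess of 2.20 Å for C9-C6 ended up 0.05 Å too long.

B: How far have the bonds changed at the saddle point?

A: The charges and the Wiberg bond orders were computed with GFN2-xTB. The forming bonds show C1-C11 with a bond order of 0.27 in the transition structure and C9-C6 with a bond order of 0.30. The alkene carbons have C11-C6 with a bond order of 1.52. Around C1 the ring has N3-C1 with a bond order of 1.22 and C1-N5 with a bond order of 1.25. Around C9 it has C9-N8 with a bond order of 1.22 and C9-N4 with a bond order of 1.25. The nitrogen pairs carry N8-N3 with a bond order of 1.55 and N5-N4 with a bond order of 1.51.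

B: Which partner gives electrons?

A: The norbornene has given up electron density at the saddle point, and the substrate has taken up electron density at the saddle point.

B: How high does the barrier lie?

A: The source of coordinates and energies is OrbMol v2, a neural network potential. The potential was fitted to ωB97M-V with def2-TZVPD. A small network taught on similar steps at the potential's target DFT level corrected both geometries and energies. The scale is gas-phase electronic energy, from the complex of both partners. The calculation arrives at a barrier that comes to 15.1 kcal/mol. The blind guess of 14.0 kcal/mol for the barrier proved 1.1 kcal/mol too low. A single arrangement and conformer of the partners was followed, and a lower one is not ruled out.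

B: And the energy of the adduct?

A: The step comes out with a -21.7 kcal/mol reaction energy, between the minima at either end.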